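What can be said before any energy is asked for? The reaction as drawn is `C=CC[N:6]=[N+:8]=[N-:4].Fc1cc(F)cc(C[C:5]#[CH:7])c1>>C=CC[n:6]1[n:8][n:4][c:5](Cc2cc(F)cc(F)c2)[cH:7]1`. On the azide, N6 carries the allyl group, while N8 and N4 carry no further group. On the alkyne, C7 carries a hydrogen, and C5 carries a methylene that links it to a phenyl ring with two fluorines. Two bonds must form, N6-C7 and N4-C5, and they close a ring of five atoms.

The step drawn here, read from left to right, is a 1,3-dipolar cycloaddition of an azide to an alkyne.

The forecaster reasoned that neither partner was electronically activated. It thought the methylene would insulate the alkyne from the ring, and that the allyl group would act as a plain alkyl group. The forecaster expected weak frontier interactions, and it reasoned that the azide and the alkyne would have to bend before bonding paid off. For the reaction energy, the forecaster reasoned that pi bonds would be traded for sigma bonds, and it expected the new ring to add stabilization.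

Any barrier needs a stated kind of energy and a stated zero. Unless the sentence names something else, read every energy as electronic energy at ωB97M-V/def2-TZVP on geometries from B3LYP-D3(BJ)/def2-SVP in the gas phase and every barrier as measured from the separated molecules. How high, then, is the saddle point? The calculation places it at a 19.0 kcal/mol barrier at ωB97M-V/def2-TZVP//B3LYP-D3(BJ)/def2-SVP in the gas phase, in electronic energy, above the separated molecules. The blind forecast of 25.0 kcal/mol for the barrier in electronic energy above the separated molecules at ωB97M-V/def2-TZVP//B3LYP-D3(BJ)/def2-SVP in the gas phase came out 6.0 kcal/mol too high.

That is a bare electronic number, so what do the vibrations do to it? Next comes a 19.8 kcal/mol barrier at ωB97M-V/def2-TZVP//B3LYP-D3(BJ)/def2-SVP in the gas phase, in electronic energy with zero-point energy, above the separated molecules. And what of the thermal terms? Enthalpy shows a 19.4 kcal/mol barrier at ωB97M-V/def2-TZVP//B3LYP-D3(BJ)/def2-SVP in the gas phase, in enthalpy, above the separated molecules. Going from electronic energy to enthalpy at B3LYP-D3(BJ)/def2-SVP in the gas phase moves the barrier, counted from the separated molecules, by 0.4 kcal/mol: the two values count as about the same.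

Free energy must be checked next, and it needs a named standard state. The harmonic treatment shows a 32.2 kcal/mol barrier at ωB97M-V/def2-TZVP//B3LYP-D3(BJ)/def2-SVP in the gas phase, in free energy (harmonic, 1 atm), above the separated molecules. Going from electronic energy to free energy (harmonic, 1 atm) at B3LYP-D3(BJ)/def2-SVP in the gas phase raises the barrier, counted from the separated molecules, by 13.2 kcal/mol. On the molar standard state, the same treatment shows a 30.3 kcal/mol barrier at ωB97M-V/def2-TZVP//B3LYP-D3(BJ)/def2-SVP in the gas phase, in free energy (harmonic, 1 M), above the separated molecules.

Can the soft vibrations be trusted as harmonic? The treatment of low modes after Grimme gives each vibration an entropy between that of a harmonic oscillator and that of a free rotor, closer to the rotor the softer the vibration, while zero-point energy and enthalpy stay harmonic. That treatment returns a 33.6 kcal/mol barrier at ωB97M-V/def2-TZVP//B3LYP-D3(BJ)/def2-SVP in the gas phase, in free energy (low modes after Grimme, 1 atm), above the separated molecules. On the molar standard state, it returns a 31.7 kcal/mol barrier at ωB97M-V/def2-TZVP//B3LYP-D3(BJ)/def2-SVP in the gas phase, in free energy (low modes after Grimme, 1 M), above the separated molecules.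

Where does the step lead? The path yields a -68.2 kcal/mol reaction energy at B3LYP-D3(BJ)/def2-SVP in the gas phase, in electronic energy, between the minima at the two ends of the path. Its ends also carry a -70.7 kcal/mol reaction energy at ωB97M-V/def2-TZVP//B3LYP-D3(BJ)/def2-SVP in the gas phase, in electronic energy, between the minima at the two ends of the path. The molecules yield a -76.0 kcal/mol reaction energy at ωB97M-V/def2-TZVP//B3LYP-D3(BJ)/def2-SVP in the gas phase, in electronic energy, between the separate, relaxed molecules of the two sides. The blind forecast of -66.0 kcal/mol for the reaction energy in electronic energy between the separate, relaxed molecules of the two sides at ωB97M-V/def2-TZVP//B3LYP-D3(BJ)/def2-SVP in the gas phase came out 10.0 kcal/mol too high.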